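Which groups sit on the reacting atoms of `c1cc([C:5]#[CH:7])co1.C1CO[BH:9]O1>>c1cc(/[CH:5]=[CH:7]/[B:9]2OCCO2)co1`? In the alkyne `[CH:7]#[C:5]c1ccoc1`, C5 carries a furan ring, bonded to a ring carbon beta to the ring oxygen, and C7, at the open end of the triple bond, carries one hydrogen. In the borane `[BH:9]1OCCO1`, B9 carries H9 and two oxygens. A two-carbon bridge links those oxygens, and with the boron they make a five-membered ring.

As drawn, from left to right, this step is a hydroboration of an alkyne by a free monomeric borane, boron and hydrogen adding to one side over four centres.

Which bonds change, and between which atoms? The B9-H9 bond breaks. The new bond C7-B9 forms at the terminal carbon, and the new bond C5-H9 forms at the carbon that bears the furan ring.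

What is new in the product `[CH:7](=[CH:5]\c1ccoc1)/[B:9]1OCCO1`? The C7-C5 bond, triple in the alkyne, is double here. C5 now bears the former H9 and the furan ring, C7 bears its own hydrogen and B9, and B9 has C7 in the place of H9.

Counted from the separated molecules: electronic energies, gas phase, geometries from B3LYP-D3(BJ)/def2-SVP throughout.

At B3LYP/def2-SVP this step's barrier is 38.3 kcal/mol, at B3LYP-D3(BJ)/def2-SVP 33.3 kcal/mol: a move by -5.0 kcal/mol. In its class, 67 steps computed alike, the same change comes to -6.1 kcal/mol in the median and to between -8.1 kcal/mol and -5.0 kcal/mol in eight of ten: this step lies at the upper edge of that span. Add the class's median to a barrier at B3LYP/def2-SVP: in eight of ten or more of these steps the sum lay within 2.0 kcal/mol of the barrier at B3LYP-D3(BJ)/def2-SVP; on a next step of the class allow for as much. Taken as it is, this step's barrier at B3LYP/def2-SVP misses the one at B3LYP-D3(BJ)/def2-SVP by 5.0 kcal/mol; with the median added the sum reads 32.2 kcal/mol and misses by 1.1 kcal/mol: within the allowance. This step is itself among the 67 steps counted.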